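What sits on the atoms that must react? Start with the drawing: `CO/[CH:1]=[CH:9]/[CH:5]=[CH2:2].Clc1ccccc1[CH:7]=[O:3]>>CO[C@@H:1]1[CH:9]=[CH:5][CH2:2][O:3][C@H:7]1c1ccccc1Cl`. The methoxy group stands on C1, at one end of the diene `[CH2:2]=[CH:5]/[CH:9]=[CH:1]/OC`, and C2 at the other end is a bare methylene. In the aldehyde `[O:3]=[CH:7]c1ccccc1Cl`, C7 carries a phenyl ring with a chlorine on the neighbouring ring carbon, and O3 is the carbonyl oxygen. The product `CO[C@@H:1]1[CH:9]=[CH:5][CH2:2][O:3][C@H:7]1c1ccccc1Cl` has a six-membered ring. Two bonds form, C1-C7 and C2-O3. C9-C5 rises to a double bond, and C1-C9, C5-C2 and C7-O3 each drop to a single bond. The step drawn here, read from left to right, is a hetero-Diels-Alder reaction of a diene with a heterodienophile. The path followed here is the exo one.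

What could be foreseen from the structures alone? The forecaster reasoned that the methoxy group would donate most strongly to the far terminus C2. That donation should favour the opposite pairing, with C2 on the carbonyl carbon. The drawn pairing was thought to be a mismatch, and it should give a barrier above that of the other regiochemistry. The chlorine was thought to keep the aldehyde a respectable partner. The forecaster judged that trading two pi bonds for two sigma bonds would release energy. It expected less release than in an all-carbon case because the carbonyl pi bond would be strong.

Which number answers this, and on what terms? Throughout, energies are given in electronic energy at ωB97M-V/def2-TZVP//B3LYP-D3(BJ)/def2-SVP in the gas phase and a barrier is counted from the separated molecules, unless something else is named. The calculation finds a barrier of 29.1 kcal/mol in electronic energy above the separated molecules at ωB97M-V/def2-TZVP//B3LYP-D3(BJ)/def2-SVP in the gas phase. The blind forecast of 29.0 kcal/mol for the barrier in electronic energy above the separated molecules at ωB97M-V/def2-TZVP//B3LYP-D3(BJ)/def2-SVP in the gas phase proved 0.1 kcal/mol too low, which counts as a hit.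

Does that figure stay put once the nuclei move? The next figure is a barrier of 30.8 kcal/mol in electronic energy with zero-point energy above the separated molecules at ωB97M-V/def2-TZVP//B3LYP-D3(BJ)/def2-SVP in the gas phase. Enthalpy brings a barrier of 29.9 kcal/mol in enthalpy above the separated molecules at ωB97M-V/def2-TZVP//B3LYP-D3(BJ)/def2-SVP in the gas phase. The free energy of activation is the gap in free energy between the saddle point and its starting point, the quantity that enters a rate. The harmonic count comes to a barrier of 44.6 kcal/mol in free energy (harmonic, 1 atm) above the separated molecules at ωB97M-V/def2-TZVP//B3LYP-D3(BJ)/def2-SVP in the gas phase. Grimme's treatment of the low modes brings a barrier of 45.4 kcal/mol in free energy (low modes after Grimme, 1 atm) above the separated molecules at ωB97M-V/def2-TZVP//B3LYP-D3(BJ)/def2-SVP in the gas phase. Does the standard state matter as well? The harmonic count there comes to a barrier of 42.7 kcal/mol in free energy (harmonic, 1 M) above the separated molecules at ωB97M-V/def2-TZVP//B3LYP-D3(BJ)/def2-SVP in the gas phase. The low-mode count comes to a barrier of 43.6 kcal/mol in free energy (low modes after Grimme, 1 M) above the separated molecules at ωB97M-V/def2-TZVP//B3LYP-D3(BJ)/def2-SVP in the gas phase.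

Is the separated pair the right zero at all? The reactant end of the path is a minimum of its own, the complex of the two partners. Counted from it, the saddle point has a barrier of 32.8 kcal/mol in electronic energy above the complex of the two partners at ωB97M-V/def2-TZVP//B3LYP-D3(BJ)/def2-SVP in the gas phase. The free-energy count from that complex is a barrier of 35.9 kcal/mol in free energy (low modes after Grimme, 1 M) above the complex of the two partners at ωB97M-V/def2-TZVP//B3LYP-D3(BJ)/def2-SVP in the gas phase.

Where does the step lead?

The path shows a reaction energy of -15.3 kcal/mol in electronic energy between the minima at the two ends of the path at ωB97M-V/def2-TZVP//B3LYP-D3(BJ)/def2-SVP in the gas phase. It also shows a reaction energy of -10.0 kcal/mol in electronic energy between the minima at the two ends of the path at B3LYP-D3(BJ)/def2-SVP in the gas phase. The two sides show a reaction energy of -20.0 kcal/mol in electronic energy between the separate, relaxed molecules of the two sides at ωB97M-V/def2-TZVP//B3LYP-D3(BJ)/def2-SVP in the gas phase. The blind forecast of -17.0 kcal/mol for the reaction energy in electronic energy between the separate, relaxed molecules of the two sides at ωB97M-V/def2-TZVP//B3LYP-D3(BJ)/def2-SVP in the gas phase proved 3.0 kcal/mol too high.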